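`CC(=O)c1ccc([CH2:9][c:5]2[n:6][o:7][c:3](=O)[o:2]2)cc1>>CC(=O)c1ccc([CH2:9][N:6]=[C:5]=[O:2])cc1.O=[C:3]=[O:7]`

`CCC(=O)[CH2:9][c:5]1[n:6][o:7][c:3](=O)[o:2]1>>CCC(=O)[CH2:9][N:6]=[C:5]=[O:2].O=[C:3]=[O:7]`

Taken from left to right as drawn, each of the two reactions is a loss of carbon dioxide from a dioxazolone to an isocyanate (the Lossen type).

In both the 4-acetylphenyl member and the propanoyl member, the left-hand side is a single molecule built on a five-membered dioxazolone ring. The ring runs through C5, N6, O7, C3 and O2 and closes back onto C5. C3 bears a carbonyl oxygen outside the ring, and C5 bears the methylene carbon C9. The right-hand side of each reaction holds two molecules. One is an isocyanate, with the chain C9, N6, C5, O2; the other is carbon dioxide, made up of C3, O7 and the carbonyl oxygen of the ring. The new bond C9-N6 forms, joining the methylene carbon to nitrogen. Three bonds of the left-hand side are gone: C9-C5 breaks, N6-O7 breaks and C3-O2 breaks. C5-O2 rises to a double bond, and O7-C3 rises to a double bond. The one group changed from one member to the other stands on C9, an atom whose bonds change, and it stands there on both sides of the reaction. In the 4-acetylphenyl member a carbon of the benzene ring is bonded to C9, and the acetyl group sits para to that carbon on the ring. In the propanoyl member the carbonyl carbon of the group is bonded directly to C9.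

Reaction energies are ranked with their signs, the more negative being the lower, and not ranked at 1.0 kcal/mol or less apart; what is compared throughout is the electronic reaction energy in the gas phase; reactants and products keep the structures optimised at B3LYP-D3(BJ)/def2-SVP, at whichever level their energy is computed; one definition serves both members: right-hand side less left-hand side, taken between the separate, relaxed molecules of the two sides. At B3LYP-D3(BJ)/def2-SVP, -38.8 kcal/mol is computed as the reaction energy of the 4-acetylphenyl member, -41.7 kcal/mol as that of the propanoyl member: the propanoyl member is lower in reaction energy by 2.9 kcal/mol. The reaction energies at B3LYP-D3(BJ)/def2-TZVP are -42.7 kcal/mol (the 4-acetylphenyl member) and -45.5 kcal/mol (the propanoyl member): the propanoyl member is lower in reaction energy by 2.8 kcal/mol. The propanoyl member's reaction energy less the 4-acetylphenyl member's equals the energy of an exchange on paper, in which the propanoyl member's reaction runs forwards and the 4-acetylphenyl member's backwards. The step from B3LYP-D3(BJ)/def2-SVP to B3LYP-D3(BJ)/def2-TZVP changes the reaction energy of the 4-acetylphenyl member by -3.9 kcal/mol and that of the propanoyl member by -3.8 kcal/mol; with its sign, the difference is -2.9 kcal/mol before and -2.8 kcal/mol after the change, 0.1 kcal/mol apart. For 269 counted pairs from 190 reactions of the class, by size, reaction energies shift by 3.8 kcal/mol in the median and differences change by 0.1 kcal/mol; eight in ten differences change by no more than 0.3 kcal/mol; a lower member can be named at B3LYP-D3(BJ)/def2-SVP in 104 pairs: at B3LYP-D3(BJ)/def2-TZVP the same member is lower in 101, the other in none, and the call is too close in 3; this pair was itself counted for the class. If a further pair from the class is to be judged, the difference at B3LYP-D3(BJ)/def2-TZVP can be put equal to the one at B3LYP-D3(BJ)/def2-SVP, a rule that is off by 0.3 kcal/mol or less eight times out of ten; the lower member stays the lower in 101 of 104 pairs that can be ranked; single reaction energies are shifted at least twice as much, 3.8 kcal/mol against 0.1 kcal/mol in the median; the counts compare one setting with the other and give no verdict on either level. Held against that rule, this pair's difference changes by 0.1 kcal/mol, within the rule's 0.3 kcal/mol; at B3LYP-D3(BJ)/def2-SVP as at B3LYP-D3(BJ)/def2-TZVP, the lower reaction energy belongs to the propanoyl member.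

How often such an estimate holds was counted on some computed cases of the class; for further cases it may hold less often.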